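The forecaster could see the structures and the bonds that change, and it could see no number of the calculation. The reaction as drawn is `C1c2ccccc2C[N:4]1[C@@H](CC(C)C)C(=O)O.C(=C)[CH2:6][Br:5]>>c1ccc2C[N+:4]([C@H](C(O)=O)CC(C)C)([CH2:6]C=C)Cc2c1.[Br-:5]`. The change drawn is a halide displacement at carbon by a tertiary amine. On the left stand two neutral molecules; on the right N4 carries a formal positive charge and bromide is an anion. Bonded to N4 in the substrate is a carbon bearing an isobutyl group and the carboxylic acid group. In the allyl bromide, C6 carries the vinyl group and Br5.

What has to be known before a height can be named? The forecaster reasoned that two neutral partners would become an ion pair, and that only the partners themselves could stabilise that charge separation. The forecaster expected the vinyl group next to C6 to help through overlap with the nearly planar carbon of the transition state. It reasoned that the ring would expose the lone pair on N4, and that the benzylic arms and the acid group would reduce its nucleophilicity somewhat. The forecaster thought the acid hydroxyl group could turn toward the departing bromide and stabilise the developing charge. It judged that only the growth of that contact would count toward lowering the barrier. The forecaster inferred a single value for the barrier from these effects.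

What of the lengths? The forecaster expected C6-Br5 to be well stretched and N4-C6 to be fairly advanced. It thought the branched carbon on N4 would keep the forming bond relatively long. It expected the hydroxyl contact to let the bromide leave somewhat earlier.

How high, then, is the climb? Both geometries and energies stem from a neural network potential, OrbMol v2. For the energies, gas-phase free energy (Grimme's treatment of low modes, 298 K, 1 atm) is meant, counted from the two partners' complex, where nothing else is named. The step faces a barrier that comes to 32.0 kcal/mol; the blind guess of 20.0 kcal/mol for the barrier lay 12.0 kcal/mol too low. The path was followed from a single initial conformer.

What does the saddle point look like? Bond orders (Wiberg) and charges come from GFN2-xTB. The structure has N4-C6 with a bond order of 0.39 in the transition structure and C6-Br5 with a bond order of 0.39. The same structure places N4-C6-Br5 at 154° at the saddle point.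

How long is the new bond once made? The computation gives N4-C6 of length 1.53 Å at the path's product end. And at the saddle point? The optimised structure carries N4-C6 of length 1.96 Å at the saddle; the guess of 2.08 Å for N4-C6 proved 0.12 Å too long.

That leaves the bond to bromine. The reactant side shows a C6-Br5 distance of 1.96 Å at the reactant end. The computed saddle point has C6-Br5 of length 2.66 Å at the transition state; the forecast of 2.48 Å for C6-Br5 came out 0.18 Å too short. The potential imitates ωB97M-V/def2-TZVPD.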